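In the sulfilimine `C[S@@:3](=[N:2]C(=O)c1ccco1)[C:7](C)(C)[CH3:9]`, sulfur S3 carries a methyl group, a tert-butyl group attached through its quaternary carbon C7, and a doubly bonded nitrogen N2. N2 in turn bears a furoyl group, whose furan ring is joined to the carbonyl carbon at the ring carbon next to the ring oxygen. Besides S3, C7 carries two methyl groups and C9, a third methyl carbon, and H9 is one of the three hydrogens on C9. The reaction as drawn is `C[S@@:3](=[N:2]C(=O)c1ccco1)[C:7](C)(C)[CH3:9]>>C[S:3][NH:2]C(=O)c1ccco1.C[C:7](C)=[CH2:9]`. The step drawn here, read from left to right, is a syn elimination of a sulfilimine over five centres, the nitrogen taking the beta hydrogen, giving an alkene and a sulfenamide. H9-C9 and C7-S3 break, H9-N2 forms, and C9-C7 rises to a double bond. The link between sulfur and nitrogen is drawn double in the reactant and single in the product. In the sulfenamide, N2 bears the former H9, the carbonyl carbon and S3, and S3 bears the methyl group and N2. In the alkene, C7 is doubly bonded to the methylene end C9 and keeps two methyl groups. The class here is one where one molecule passes through the saddle point; the barriers stand above the reactant at its lowest located minimum, and B3LYP-D3(BJ)/def2-SVP, gas phase, supplied energies, geometries and harmonic frequencies. No vibration is ever at rest; what all of them keep at absolute zero is the zero-point energy, and its change enters the barrier. This step shows 19.7 kcal/mol as electronic barrier and 16.2 kcal/mol with zero-point energy, hence a correction of -3.5 kcal/mol. Over 95 counted steps of the class: a median correction of -3.7 kcal/mol, -3.9 kcal/mol to -3.5 kcal/mol for four in five; this step's correction lies at the upper end of that range. Once 3.7 kcal/mol was taken off, the electronic barrier came within the margin, 0.2 kcal/mol, of the barrier with zero-point energy in at least four of five counted steps; estimate a further step likewise. On this step the rule predicts 16.0 kcal/mol, the calculation finds 16.2 kcal/mol, 0.2 kcal/mol away, inside the margin. This step's electronic barrier is better taken from ωB97M-V/def2-TZVP, which on the same geometries gives 32.1 kcal/mol.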